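Look at the two partners as drawn, class. In `CCC[C:1]#[N+:9][S-:2]`, C1 carries a propyl chain and is bonded to N9, which bears a formal positive charge; N9 is also bonded to S2, which bears a formal negative charge. In `c1csc([C:4]#[CH:6])c1`, C4 and C6 are the two alkyne carbons: C4 carries a thiophene ring and C6 carries one hydrogen. Write the step out in full: `CCC[C:1]#[N+:9][S-:2].c1csc([C:4]#[CH:6])c1>>CCC[c:1]1[n:9][s:2][cH:6][c:4]1-c1cccs1`. The step drawn here, read from left to right, is a 1,3-dipolar cycloaddition of a nitrile sulfide to an alkyne.

Which atoms meet? Two bonds form, C1-C4 and S2-C6. The carbon with the propyl chain bonds to the carbon with the thiophene ring, and the sulfur bonds to the carbon with the hydrogen. The new ring in the product has five members, and the propyl chain and the thiophene ring stand on neighbouring atoms of it.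

So you have three questions. How high is the saddle point between these two sides? How far does that number differ from one level to another? And what reaction energy does each level give?

The saddle point and the minima on both sides were optimised at B3LYP-D3(BJ)/def2-SVP in the gas phase. Every other level you meet below is a single point on those geometries. One convention covers what comes next: the level is B3LYP-D3(BJ)/def2-SVP in the gas phase and the energies are given in electronic energy, unless something else is named; a barrier is counted from the separated molecules.

Before you see any barrier, take the shifts. Keep the functional and change the basis set: what happens? Set against B3LYP-D3(BJ)/def2-SVP, B3LYP-D3(BJ)/6-31G(d)//B3LYP-D3(BJ)/def2-SVP moves the barrier, counted from the separated molecules, by 0.7 kcal/mol, which counts as about the same, both in electronic energy in the gas phase.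

Now change functional and basis set at once, and take the names one at a time. Set against B3LYP-D3(BJ)/def2-SVP, M06-2X/6-311+G(d,p)//B3LYP-D3(BJ)/def2-SVP raises the barrier, counted from the separated molecules, by 5.3 kcal/mol, both in electronic energy in the gas phase. What does the next name do? Set against B3LYP-D3(BJ)/def2-SVP, ωB97M-V/def2-TZVP//B3LYP-D3(BJ)/def2-SVP raises the barrier, counted from the separated molecules, by 4.7 kcal/mol, both in electronic energy in the gas phase. And the one after it? Set against B3LYP-D3(BJ)/def2-SVP, ωB97X-D/6-311+G(d,p)//B3LYP-D3(BJ)/def2-SVP raises the barrier, counted from the separated molecules, by 5.9 kcal/mol, both in electronic energy in the gas phase.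

So how high is the saddle point itself? Here you have the barriers, in the same order of names. With the saddle point and the minima on both sides kept as optimised at B3LYP-D3(BJ)/def2-SVP, the barrier in electronic energy above the separated molecules in the gas phase comes to 5.4 kcal/mol at B3LYP-D3(BJ)/def2-SVP, 6.1 kcal/mol at B3LYP-D3(BJ)/6-31G(d), 10.7 kcal/mol at M06-2X/6-311+G(d,p), 10.1 kcal/mol at ωB97M-V/def2-TZVP and 11.3 kcal/mol at ωB97X-D/6-311+G(d,p).

Now turn to the far end of the path, where the product stands, and keep the same order. The calculation starts from a reaction energy in electronic energy between the separate, relaxed molecules of the two sides at B3LYP-D3(BJ)/def2-SVP in the gas phase that comes to -78.9 kcal/mol. Beside it stands a reaction energy in electronic energy between the separate, relaxed molecules of the two sides at B3LYP-D3(BJ)/6-31G(d)//B3LYP-D3(BJ)/def2-SVP in the gas phase that comes to -79.0 kcal/mol. Then you meet a reaction energy in electronic energy between the separate, relaxed molecules of the two sides at M06-2X/6-311+G(d,p)//B3LYP-D3(BJ)/def2-SVP in the gas phase that comes to -76.5 kcal/mol. The next entry is a reaction energy in electronic energy between the separate, relaxed molecules of the two sides at ωB97M-V/def2-TZVP//B3LYP-D3(BJ)/def2-SVP in the gas phase that comes to -84.4 kcal/mol. You close with a reaction energy in electronic energy between the separate, relaxed molecules of the two sides at ωB97X-D/6-311+G(d,p)//B3LYP-D3(BJ)/def2-SVP in the gas phase that comes to -79.9 kcal/mol.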